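In `Clc1cccc(C[S@@H+:7][SiH2-:4])c1>>Clc1cccc(C[S:7][SiH3:4])c1` the bond to be made is Si4-H7 and the bond to be broken is S7-H7. As drawn, from left to right, this step is a shift of a hydrogen from sulfur to silicon in the Lewis adduct of a silylene with a single thiol molecule, the second half of the insertion into the S-H bond, computed in the gas phase. The reactant, `[SiH2-:4][SH+:7]Cc1cccc(Cl)c1`, is drawn with two opposite formal charges on adjacent atoms: S7 carries the positive charge and Si4 the negative one, and a single bond, Si4-S7, joins them. S7 has three bonded partners as drawn, namely Si4, H7 and the carbon of a methylene group, and the drawing gives this sulfur a defined configuration. Si4 bears two hydrogen atoms beside S7. The methylene group links S7 to a benzene ring, and a chlorine atom stands on that ring in the meta position relative to the methylene carbon. H7 starts on S7, and its destination, Si4, is the atom directly bonded to S7, so the hydrogen crosses a single bond and no other atom lies between the two ends of the shift. In the product, `[SiH3:4][S:7]Cc1cccc(Cl)c1`, the new Si4-H7 bond gives Si4 three hydrogen atoms, S7 now bears two substituents, Si4 and the methylene carbon, and neither atom carries a formal charge. In this class one molecule passes through the saddle point; level, geometries and harmonic frequencies: B3LYP-D3(BJ)/def2-SVP; an ideal gas, 298.15 K, 1 atm; barriers count from the reactant at its lowest located minimum. From electronic to Gibbs free energy a barrier adds three changes: zero-point energy, thermal enthalpy, and entropy times minus the temperature. On this step a correction of -1.6 kcal/mol links the electronic barrier, 15.4 kcal/mol, to the barrier in free energy, 13.8 kcal/mol. Among 141 steps of this class the correction runs from -2.8 kcal/mol to -1.7 kcal/mol in four cases of five, with -2.2 kcal/mol as its median; the step told here lies over that range. Take 2.2 kcal/mol off a further step's electronic barrier to estimate its barrier in free energy; of the class's counted steps at least four in five lay within the margin, 0.6 kcal/mol. The rule's answer for this step is 13.2 kcal/mol, the calculated barrier 13.8 kcal/mol; they part by 0.6 kcal/mol: inside the margin; the margin is the greater distance from the median to an end of the range, so a step past the end nearer the median may still fall inside it.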